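The forecaster thought at once of the weak single bond between sulfur and the ring carbon that bears two methyl groups. The step as drawn is `C[C:3]1(C)[CH:6]=[C:8](c2cccc(Cl)c2)[CH:5]=[CH:1][S:4]1>>C[C:3](C)=[CH:6]/[C:8](c1cccc(Cl)c1)=[CH:5]\[CH:1]=[S:4]`. The six-membered ring holds S4, C3, C6, C8, C5 and C1 in that order, with double bonds at C6-C8 and C5-C1, the two methyl groups on C3 and a chlorophenyl group on C8. S4-C3 breaks; C3-C6, C8-C5 and S4-C1 rise to double bonds; C6-C8 and C5-C1 drop to single bonds. The open chain keeps the aryl group on C8 and ends on one side in the two methyl groups on C3, on the other in the sulfur atom S4.

The step drawn here, read from left to right, is a six-electron ring opening of a 2H-thiopyran, in which the bond from sulfur to the saturated ring carbon breaks, to an open-chain thiocarbonyl compound with a cis middle double bond.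

The forecaster reasoned that a carbon-sulfur bond should stretch more easily than a carbon-oxygen bond. The two methyl groups on C3 were expected to stabilise the stretched transition state and the alkene developing at that carbon. The forecaster judged that the aryl group should extend conjugation in both reactant and product. That group was expected to do little to the barrier. The thiocarbonyl product, conjugated to a diene, was expected to be considerably less stable than the cyclic sulfide. The forecaster concluded that the opening should be endergonic. The transition state should then lie on the product side of the path and be late. The forecaster pictured a transition state with the breaking bond stretched and the ring array already flattened toward the open chain. The forecaster inferred a free energy barrier from this balance of an easily stretched bond and a less stable product. The S4-C3 distance at the transition state was expected to be noticeably greater than in the intact ring.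

What does the path look like in the calculation? There, the path runs in one stage, and the saddle point has a single imaginary frequency of 252i cm-1.

How high is the climb to that saddle point? Unless something else is named, an energy here is a free energy (harmonic, 1 atm) at ωB97M-V/def2-TZVP on geometries from B3LYP-D3(BJ)/def2-SVP in the gas phase and a barrier is counted from the reactant at its lowest located minimum. For this ring opening the calculation arrives at a 28.4 kcal/mol barrier at ωB97M-V/def2-TZVP//B3LYP-D3(BJ)/def2-SVP in the gas phase, in free energy (harmonic, 1 atm), above the reactant at its lowest located minimum. The blind forecast of 29.0 kcal/mol for the barrier in free energy (harmonic, 1 atm) above the reactant at its lowest located minimum at ωB97M-V/def2-TZVP//B3LYP-D3(BJ)/def2-SVP in the gas phase lies 0.6 kcal/mol over the calculated value and counts as a hit. The open-chain product then comes in with an 18.5 kcal/mol reaction energy at ωB97M-V/def2-TZVP//B3LYP-D3(BJ)/def2-SVP in the gas phase, in free energy (harmonic, 1 atm), between the reactant and the product, each at its lowest located minimum.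

Next comes the geometry of the breaking bond, which the optimised structures give as S4-C3 at 1.86 Å at the reactant end of the path and S4-C3 at 2.62 Å at the transition state. The forecast of 2.35 Å for S4-C3 is 0.27 Å shorter than the calculated value.

How far have the bonds come at the saddle point? For this question, the charges are IAO charges and the bond orders are of Wiberg's kind, in the IAO basis, at B3LYP-D3(BJ)/def2-SVP. The bonds at sulfur show an S4-C3 bond order of 0.28 at the transition state and an S4-C1 bond order of 1.54. Along the carbon chain the same structure has a C3-C6 bond order of 1.47 and a C8-C5 bond order of 1.37, beside a C6-C8 bond order of 1.31 and a C5-C1 bond order of 1.39. S4-C3 stands at 73% of its change in bond order. As for the position on the path, the blind forecast that the transition state would be late holds: the transition state is late.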